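`COc1cccc([C@@H:1]([CH2:8][CH:2]=[CH2:5])[CH:6]=[CH2:4])c1`

Notes to self on this step. C1 is the busy carbon: it carries a hydrogen, the methoxyphenyl ring (methoxy meta to the link), a vinyl arm through C6 and C4, and an allyl arm through C8, C2 and C5. C4 and C5 are the methylene ends of the two alkenes, and C8 is the saturated methylene of the allyl arm. The step as drawn: `COc1cccc([C@@H:1]([CH2:8][CH:2]=[CH2:5])[CH:6]=[CH2:4])c1>>COc1cccc(/[CH:1]=[CH:6]\[CH2:4][CH2:5][CH:2]=[CH2:8])c1`.

C5-C4 forms and C8-C1 breaks. C1-C6 rises to a double bond and C2-C8 rises to a double bond, while C5-C2 drops to a single bond and C6-C4 drops to a single bond. On the right, the aryl ring stays on C1, now in an alkene with C6, and a terminal alkene remains at C2 and C8. As drawn, from left to right, this step is a Cope rearrangement.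

The forecaster reasoned that the electrons would shift round one ring in a single cyclic movement. It concluded that there would be one transition state and no intermediate. The forecaster reasoned that the aryl group on C1 would stabilize unpaired or allylic character at that carbon. It expected C8-C1 to change before C5-C4 for that reason. The forecaster argued that the step would swap a nonconjugated diene for one conjugated with the ring. It expected that gain and the aryl group to put the barrier beneath that of the unsubstituted parent. The forecaster concluded that the transition state should be central, neither early nor late.

On to the path. Unless the sentence names something else, read every energy as electronic energy at B3LYP-D3(BJ)/def2-SVP in the gas phase and every barrier as measured from the minimum at the reactant end of the path. The charges are IAO charges and the bond orders are of Wiberg's kind, in the IAO basis.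

Watch C5-C4 and C8-C1 along the stretch. 1% of the way along the stretch of the path in which the bonds change, the electronic energy at B3LYP-D3(BJ)/def2-SVP in the gas phase lies 11.0 kcal/mol above the minimum at the reactant end of the path; C5-C4 measures 2.65 Å (bond order 0.05), C8-C1 measures 1.61 Å (0.91).

The saddle point has C1, C6, C4, C5, C2 and C8 in a ring of six atoms, and its shape is a chair. Where does the transition state lie? The transition state comes at 50% of the stretch of the path in which the bonds change. The blind forecast that the transition state would be central holds: early or late is judged here by the bond orders: on average the two forming and breaking bonds have come 48% of their way at the transition state (early under 40%, late over 60%), which makes it central; the place on the way, in per cent of the stretch, is a second measure.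

Now the timing of the bond changes. C8-C1 is half changed at 47% of the stretch of the path in which the bonds change, and C5-C4 is half changed at 55% of that stretch. The blind forecast that C8-C1 would change before C5-C4 along the path has the numbers leaning in its favor: they put C8-C1 ahead, though not by enough on every measure for a firm call. On the overall shape of the path, the forecast that the path would run in one stage holds: the path runs in one stage.

How high is the saddle point? A second level gives a barrier of 37.9 kcal/mol above the minimum at the reactant end of the path, in electronic energy at ωB97M-V/def2-TZVP//B3LYP-D3(BJ)/def2-SVP in the gas phase. The path's own level gives a barrier of 30.5 kcal/mol above the minimum at the reactant end of the path, in electronic energy at B3LYP-D3(BJ)/def2-SVP in the gas phase. The blind forecast of 30.0 kcal/mol for the barrier in electronic energy above the minimum at the reactant end of the path at B3LYP-D3(BJ)/def2-SVP in the gas phase turned out 0.5 kcal/mol too low, which counts as a hit.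

Back to C5-C4 and C8-C1 beyond the saddle point. 99% of the way along the stretch of the path in which the bonds change, the electronic energy at B3LYP-D3(BJ)/def2-SVP in the gas phase lies 8.4 kcal/mol above the minimum at the reactant end of the path; C5-C4 measures 1.61 Å (bond order 0.93), C8-C1 measures 2.60 Å (0.05). From the point at 99% of that stretch the energy has 12.6 kcal/mol yet to fall to the minimum at the product end of the path. The calculation gives a -4.2 kcal/mol reaction energy between the minima at the two ends of the path, in electronic energy at B3LYP-D3(BJ)/def2-SVP in the gas phase.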